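What did the forecaster have to go on? I take stock. It had the drawn structures, the bonds that change, the method and the question. It had none of the calculated values.

I look at the same drawing: `C[C@H]1C[O:5][C@@H:2]([CH3:8])[O:9]1>>C[C@H]1C[O+:5]=[C-:2][O:9]1.[CH4:8]`. The reactant is `C[C@H]1C[O:5][C@@H:2]([CH3:8])[O:9]1`, a five-membered ring with two oxygens. C2 sits between O5 and O9. It carries H2 and the methyl carbon C8. Three bonds are at stake. C2-C8 breaks. C2-H2 breaks. C8-H2 forms. The products are methane and a ring in which C2 has only two neighbours, O5 and O9. The three reacting atoms, C2, H2 and C8, form a ring of three.

Now the forecaster's reasoning. The forecaster reasoned that two strong bonds are given up and only one is made. It reasoned that the ring oxygens would help the two-coordinate carbon of the product and would do little for the reacting array itself. The forecaster judged that the loss of an alkane from one saturated carbon should be among the hardest unimolecular steps, so it expected a very high barrier. The forecaster thought the step should cost much energy overall, so it expected a late transition state. It pictured C2-C8 stretched well past a single bond, and it expected C2-H2 to be clearly lengthened.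

That is the expectation. I turn to the calculation.

Bond orders (Wiberg, IAO basis) and IAO charges are ours, at B3LYP-D3(BJ)/def2-SVP on the geometries of the data set of Grambow, Pattanaik and Green, as is any energy named at that level. The saddle point and the energies at B97-D3/def2-mSVP are that set's own: electronic energies with zero-point energy in the gas phase, each side as the set optimised it, the molecules of a side together as one complex. The set checked that the motion of the imaginary mode fits the bonds that change, and it reports no path followed down from the saddle point.

I take the geometry before anything else. The reactant has a C2-C8 distance of 1.52 Å in the reactant and a C2-H2 distance of 1.11 Å. The saddle point shows lengths of 1.73 Å for C8-H2 and 1.12 Å for C2-H2 and 2.35 Å for C2-C8 at the transition state. I note the two contacts of H2 side by side: C8-H2 at the transition state, 1.73 Å, is longer than C2-H2, 1.12 Å.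

Next the bond orders. The calculation gives a C2-C8 bond order of 0.60 at the transition state, a C2-H2 bond order of 0.78 and a C8-H2 bond order of 0.14. On how far each has come: C2-C8 has made 41% of its change in bond order, and C2-H2 has made 15% of its change in bond order. For the new bond, C8-H2 has made 14% of its change in bond order. Over all three: on average the three forming and breaking bonds stand at 23% of their change in bond order. On the carbon-carbon bond against the new bond: C2-C8 is further along than C8-H2 at the transition state.

I check the methyl carbon's charge. The calculation gives -0.39 e on C8 in the reactant and -0.59 e on C8 at the transition state.

Now the energies. The calculation gives a barrier above the reactant that comes to 67.0 kcal/mol. For the step as a whole it gives a reaction energy that comes to 25.2 kcal/mol. For the way back it gives a reverse barrier above the products' complex that comes to 41.8 kcal/mol.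

I go through the verdicts one by one. On the carbon-carbon bond: the blind forecast of 2.15 Å for C2-C8 at the transition state came out 0.20 Å too short. On the bond from C2 to H2: the forecast of 1.45 Å for C2-H2 came out 0.33 Å too long. On the position of the saddle point: the blind forecast that the transition state would be late does not hold: this is an early transition state. On the height: the blind forecast of 88.0 kcal/mol for the barrier came out 21.0 kcal/mol too high.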